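`COC(=O)Cc1ccc[n:3]c1.[CH2:6]1[O:8][O:5]1`

Notes to self: one saddle point, several barriers. N3 is the ring nitrogen of a pyridine, with two ring carbons as neighbours and nothing else on it. One of those carbons is joined to the ring carbon that carries the side chain, a methylene and then the methyl ester. The other partner is a three-membered ring of one carbon and two oxygens. In that partner, O8 is bonded to both C6 and O5.

As drawn: `COC(=O)Cc1ccc[n:3]c1.[CH2:6]1[O:8][O:5]1>>COC(=O)Cc1ccc[n+:3]([O-:8])c1.[CH2:6]=[O:5]`.

As drawn, from left to right, this step is an oxidation of a pyridine at nitrogen to its N-oxide by a dioxirane.

Going by the drawing, N3-O8 forms, O8-O5 breaks, O8-C6 breaks, and O5-C6 rises to a double bond. How high is the climb to the saddle point? And what happens to that figure when the kind of energy or the starting point of the count changes?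

Unless something else is named, an energy here is an electronic energy at ωB97M-V/def2-TZVP on geometries from B3LYP-D3(BJ)/def2-SVP in the gas phase and a barrier is counted from the separated molecules. On that footing the step has a 20.1 kcal/mol barrier in electronic energy above the separated molecules at ωB97M-V/def2-TZVP//B3LYP-D3(BJ)/def2-SVP in the gas phase.

Now the kinds of energy, one at a time. Zero-point energy comes next, and the calculation has a 20.0 kcal/mol barrier in electronic energy with zero-point energy above the separated molecules at ωB97M-V/def2-TZVP//B3LYP-D3(BJ)/def2-SVP in the gas phase. Going from electronic energy to electronic energy with zero-point energy at B3LYP-D3(BJ)/def2-SVP in the gas phase moves the barrier, counted from the separated molecules, by 0.1 kcal/mol: the two values count as about the same. Enthalpy brings a 20.0 kcal/mol barrier in enthalpy above the separated molecules at ωB97M-V/def2-TZVP//B3LYP-D3(BJ)/def2-SVP in the gas phase. Going from electronic energy to enthalpy at B3LYP-D3(BJ)/def2-SVP in the gas phase moves the barrier, counted from the separated molecules, by 0.1 kcal/mol: the two values count as about the same.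

Then free energy, where the step carries a 30.7 kcal/mol barrier in free energy (harmonic, 1 atm) above the separated molecules at ωB97M-V/def2-TZVP//B3LYP-D3(BJ)/def2-SVP in the gas phase. Going from electronic energy to free energy (harmonic, 1 atm) at B3LYP-D3(BJ)/def2-SVP in the gas phase raises the barrier, counted from the separated molecules, by 10.6 kcal/mol.

The treatment of low modes after Grimme gives each vibration an entropy between that of a harmonic oscillator and that of a free rotor, closer to the rotor the softer the vibration, while zero-point energy and enthalpy stay harmonic. With that treatment the step shows a 31.6 kcal/mol barrier in free energy (low modes after Grimme, 1 atm) above the separated molecules at ωB97M-V/def2-TZVP//B3LYP-D3(BJ)/def2-SVP in the gas phase. Going from electronic energy to free energy (low modes after Grimme, 1 atm) at B3LYP-D3(BJ)/def2-SVP in the gas phase raises the barrier, counted from the separated molecules, by 11.5 kcal/mol.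

What does the standard state do? The harmonic treatment gives a 28.8 kcal/mol barrier in free energy (harmonic, 1 M) above the separated molecules at ωB97M-V/def2-TZVP//B3LYP-D3(BJ)/def2-SVP in the gas phase. The treatment after Grimme gives a 29.7 kcal/mol barrier in free energy (low modes after Grimme, 1 M) above the separated molecules at ωB97M-V/def2-TZVP//B3LYP-D3(BJ)/def2-SVP in the gas phase.

Where does the count start? A second starting point gives the step a 24.8 kcal/mol barrier in electronic energy above the complex of the two partners at ωB97M-V/def2-TZVP//B3LYP-D3(BJ)/def2-SVP in the gas phase. Free energy from that same complex gives a 26.0 kcal/mol barrier in free energy (harmonic, 1 atm) above the complex of the two partners at ωB97M-V/def2-TZVP//B3LYP-D3(BJ)/def2-SVP in the gas phase. With the low modes after Grimme, the count comes to a 25.2 kcal/mol barrier in free energy (low modes after Grimme, 1 atm) above the complex of the two partners at ωB97M-V/def2-TZVP//B3LYP-D3(BJ)/def2-SVP in the gas phase.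

How far apart do the two zeros lie? Counted from the complex of the two partners the barrier in electronic energy at B3LYP-D3(BJ)/def2-SVP in the gas phase is 6.8 kcal/mol higher than counted from the separated molecules. One caution: in a basis of this size each partner borrows the other's basis functions once the two are close, which lowers the complex and the transition state by a few kcal/mol against the separated molecules (basis-set superposition).

Where does the step lead? The path shows a reaction energy that comes to -36.6 kcal/mol in electronic energy between the minima at the two ends of the path at B3LYP-D3(BJ)/def2-SVP in the gas phase. The calculation also has a reaction energy that comes to -30.2 kcal/mol in electronic energy between the minima at the two ends of the path at ωB97M-V/def2-TZVP//B3LYP-D3(BJ)/def2-SVP in the gas phase.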